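`Cl[C:2]1=[CH:9]C[CH:8]=[CH:1]1.N#C[C:4]#[CH:6]`

Six atoms make up the ring in which the bonds change: C2, C1, C8 and C9 of the diene `ClC1=CCC=C1`, and C4 and C6 of the alkyne `C#CC#N`. With labels the reaction is `Cl[C:2]1=[CH:9]C[CH:8]=[CH:1]1.N#C[C:4]#[CH:6]>>N#C[C:4]1=[CH:6][C@@H:9]2C[C@H:8]1[CH:1]=[C:2]2Cl`. The chlorine stands on C2, the cyano group on C4. Two bonds form, C9-C6 and C8-C4, and they join the ends of the diene to the two alkyne carbons. C9-C2 drops to a single bond and C1-C8 drops to a single bond. C2-C1 rises to a double bond. The triple bond of the alkyne is drawn as a double bond in the bicyclic product `N#CC1=C[C@@H]2C[C@H]1C=C2Cl`.

How high is the saddle point of this step, and how does the answer depend on the kind of energy in which it is quoted? A convention comes before any number: unless something else is named, an energy here is an electronic energy at ωB97M-V/def2-TZVP on geometries from B3LYP-D3(BJ)/def2-SVP in the gas phase, and a barrier is counted from the separated molecules. On that footing the saddle point stands at a 16.3 kcal/mol barrier in electronic energy above the separated molecules at ωB97M-V/def2-TZVP//B3LYP-D3(BJ)/def2-SVP in the gas phase.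

The next kind of energy includes the vibrations at rest, and going from electronic energy to electronic energy with zero-point energy at B3LYP-D3(BJ)/def2-SVP in the gas phase raises the barrier, counted from the separated molecules, by 1.2 kcal/mol. The corresponding figure is a 17.5 kcal/mol barrier in electronic energy with zero-point energy above the separated molecules at ωB97M-V/def2-TZVP//B3LYP-D3(BJ)/def2-SVP in the gas phase. Thermal terms come next, and going from electronic energy to enthalpy at B3LYP-D3(BJ)/def2-SVP in the gas phase moves the barrier, counted from the separated molecules, by 0.6 kcal/mol, which counts as about the same. The calculation then yields a 16.9 kcal/mol barrier in enthalpy above the separated molecules at ωB97M-V/def2-TZVP//B3LYP-D3(BJ)/def2-SVP in the gas phase.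

What does the step to free energy do to a barrier counted from two separate molecules? In the computed frequencies, going from electronic energy to free energy (harmonic, 1 atm) at B3LYP-D3(BJ)/def2-SVP in the gas phase raises the barrier, counted from the separated molecules, by 12.0 kcal/mol. The same saddle point is then quoted as a 28.3 kcal/mol barrier in free energy (harmonic, 1 atm) above the separated molecules at ωB97M-V/def2-TZVP//B3LYP-D3(BJ)/def2-SVP in the gas phase.

The entropy of very soft vibrations can be treated differently. In the alternative treatment each vibration receives an entropy that lies between the value for an oscillator and the value for a free rotor, moving toward the rotor as the vibration softens, while every contribution other than the entropy is left as it was. What does the barrier become when the soft vibrations are handled in this way? The calculation answers that going from electronic energy to free energy (low modes after Grimme, 1 atm) at B3LYP-D3(BJ)/def2-SVP in the gas phase raises the barrier, counted from the separated molecules, by 12.5 kcal/mol. The result is a 28.8 kcal/mol barrier in free energy (low modes after Grimme, 1 atm) above the separated molecules at ωB97M-V/def2-TZVP//B3LYP-D3(BJ)/def2-SVP in the gas phase.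

The standard state remains. For the harmonic free energy the computed value is a 26.4 kcal/mol barrier in free energy (harmonic, 1 M) above the separated molecules at ωB97M-V/def2-TZVP//B3LYP-D3(BJ)/def2-SVP in the gas phase. With both changes applied, the barrier of this one saddle point appears as a 26.9 kcal/mol barrier in free energy (low modes after Grimme, 1 M) above the separated molecules at ωB97M-V/def2-TZVP//B3LYP-D3(BJ)/def2-SVP in the gas phase.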